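`[CH2:5]=[N+:4]=[N-:2].CC(C)[C:1]#[CH:3]>>CC(C)[C:1]1=[CH:3][N:2]=[N:4][CH2:5]1`

`C[CH:5]=[N+:4]=[N-:2].CC(C)[C:1]#[CH:3]>>CC(C)[C:1]1=[CH:3][N:2]=[N:4][C@H:5]1C`

As drawn, from left to right, either reaction is a 1,3-dipolar cycloaddition of a diazo compound to an alkyne.

What stays the same in both reactions is the alkyne: a terminal one, with an isopropyl group on C1 and a hydrogen on C3. The diazo unit stays too, the chain C5, N4, N2, with N4 drawn positive and N2 negative. In the hydrogen member the diazo compound is diazomethane, and C5 is a methylene end. In the methyl member it is diazoethane, and C5 carries one methyl group and one hydrogen. That methyl group is the one change, and it sits directly on C5, an atom that gains a bond. In both members C5-C1 forms and N2-C3 forms. No bond breaks as drawn. C5-N4 drops to a single bond, and the C1-C3 triple bond becomes a double bond. Each product is a five-membered ring of C1, C3, N2, N4 and C5, with the isopropyl group on C1. In the methyl member's product, C5 is a stereocentre, drawn as one enantiomer.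

Which barrier is the lower is said only for gaps over 1.0 kcal/mol; one set of geometries, from B3LYP-D3(BJ)/def2-SVP, serves both kinds of energy, and the harmonic frequencies come from there too; all barriers here come from one level, B3LYP-D3(BJ)/def2-SVP, in the gas phase; the two barriers have one kind of zero: the separated molecules; zero-point-corrected means that the zero-point energy of the harmonic vibrations is added to the electronic energy.

In electronic energy the calculation gives 14.9 kcal/mol for the hydrogen member and 13.2 kcal/mol for the methyl member, a gap of 1.7 kcal/mol with the methyl member as the lower.

In the zero-point-corrected energy one finds a barrier of 16.4 kcal/mol for the hydrogen member and of 14.5 kcal/mol for the methyl member; the gap is 1.9 kcal/mol, and the lower barrier is the methyl member's.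

Going from electronic energy to the zero-point-corrected energy, the barrier of the hydrogen member moves by +1.5 kcal/mol, that of the methyl member by +1.3 kcal/mol; with its sign, as the methyl member's barrier less the hydrogen member's, the gap reads -1.7 kcal/mol and then -1.9 kcal/mol: a move of 0.2 kcal/mol.

For the 327 pairs counted in this class, which 313 reactions make up, the median size of a barrier's move is 1.1 kcal/mol, that of a gap's move 0.2 kcal/mol; 0.3 kcal/mol or less holds for eight of ten gaps; where the gap is called in electronic energy, in 226 pairs, the order holds in the zero-point-corrected energy in 219, turns in none and is too close to call in 7; the count holds this pair too.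

Where a further pair of the class comes in, the gap in electronic energy stands for the gap in the zero-point-corrected energy, give or take 0.3 kcal/mol in eight cases of ten; the barriers themselves move at least twice as far: 1.1 kcal/mol in the median against 0.2 kcal/mol; how true the harmonic treatment is lies outside these numbers.

The gap of this pair moves by 0.2 kcal/mol, which lies within the 0.3 kcal/mol of eight in ten; the pair's order holds: the methyl member has the lower barrier in electronic energy and in the zero-point-corrected energy.

How often such an estimate holds was counted on some computed cases of the class; for further cases it may hold less often.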